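`C[C:3]#[N+:4][CH2-:2].CC(C)N(C)[C:5]#[N:9]`

What does putting an isopropyl group in place of an ethyl group on the amine nitrogen change when a cyano group adds to `[CH2-:2][N+:4]#[C:3]C`?

Both reactions keep that partner, the methyl group on the amine nitrogen, the cyano group C5-N9 and the two bonds that form, C3-C5 and C2-N9. The isopropyl reaction is drawn as `C[C:3]#[N+:4][CH2-:2].CC(C)N(C)[C:5]#[N:9]>>CC(C)N(C)[C:5]1=[N:9][CH2:2][N:4]=[C:3]1C`. The ethyl reaction has `CCN(C)C#N` in the place of `CC(C)N(C)C#N`, and its product carries the ethyl group on that nitrogen. In each product a ring of five atoms has closed.

The amine nitrogen is bonded to C5, an atom that gains a bond. The carbon by which the changed group is attached to this nitrogen lies two bonds from C5: it is no reacting atom and no neighbour of one. That leaves three questions. What happens to the barrier? What happens at C3-C5, the new bond that ends at C5, and at its partner C2-N9? Where does the step end?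

The barrier comes first, and what follows is electronic energy at ωB97M-V/def2-TZVP on geometries from B3LYP-D3(BJ)/def2-SVP in the gas phase wherever nothing else is named, with each barrier counted from the separated molecules. In the calculation, from the ethyl member to the isopropyl member the barrier in electronic energy above the separated molecules at ωB97M-V/def2-TZVP//B3LYP-D3(BJ)/def2-SVP in the gas phase goes up by 1.1 kcal/mol, from 7.4 kcal/mol to 8.5 kcal/mol.

Next come the two transition states, and the bond orders are of Wiberg's kind, in the IAO basis and the charges are IAO charges, at B3LYP-D3(BJ)/def2-SVP. How do C3-C5 and C2-N9 stand in each member? At the transition state of the ethyl member, C3-C5 and C2-N9 are about equally far along, and C3-C5 and C2-N9 are about equally far along at the transition state of the isopropyl member. As for the place on the path, the transition state is early in both members. Setting the two structures side by side, atom by atom and bond by bond, the two members are about the same in the mean share of their change in bond order that the two forming bonds have made, the charge on C3, the charge on C2, the charge on C5, the charge on N9 and the synchronicity, all at the transition state.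

Now the end of the step, with both products formed. The computed energies of the two sides give this comparison: the reaction energy in electronic energy between the separate, relaxed molecules of the two sides at ωB97M-V/def2-TZVP//B3LYP-D3(BJ)/def2-SVP in the gas phase for the ethyl member, -72.7 kcal/mol, is lower than that for the isopropyl member, -70.8 kcal/mol.

The final comparison returns to the barrier: the barrier in electronic energy above the separated molecules at B3LYP-D3(BJ)/def2-SVP in the gas phase for the ethyl member, 5.5 kcal/mol, and that for the isopropyl member, 6.3 kcal/mol, are about the same.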